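`CC(=O)[C:8]1=[CH:3][CH2:2][S:5](=O)(=O)[C:7]1(C)C`

The reactant is a five-membered ring of four carbons and one sulfur. S5 carries two oxygens, and its two ring neighbours are C2 and C7. C2 is a methylene carbon, joined on its other side to C3. C7 carries two methyl groups and is joined on its other side to C8. C8 bears the acetyl group and holds the ring's double bond to C3, and C3 has one hydrogen. The step as drawn reads `CC(=O)[C:8]1=[CH:3][CH2:2][S:5](=O)(=O)[C:7]1(C)C>>CC(=O)[C:8]([CH:3]=[CH2:2])=[C:7](C)C.O=[S:5]=O`. The step drawn here, read from left to right, is a cheletropic loss of sulfur dioxide from a 3-sulfolene to a diene.

Two bonds break, C2-S5 and C7-S5, and S5 departs with both of its oxygens. The sulfur atom thus has two bonds to lose, one to a methylene carbon and one to a carbon with two methyl groups. The ring is gone in the product. Along the carbon chain, C2-C3 rises to a double bond, C8-C7 rises to a double bond, and C3-C8 drops to a single bond. The acetyl group stays on C8, and the two methyl groups stay on C7, now at one end of the diene; C2 becomes the methylene carbon at its other end.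

Here the level is B3LYP-D3(BJ)/def2-SVP in the gas phase, energies are told in electronic energy and a barrier is measured from the minimum at the reactant end of the path, save where something else is named. In the same way, the bond orders are of Wiberg's kind, in the IAO basis. S5 and its neighbours C2 and C7 are the atoms to watch. Once 25% of the stretch of the path in which the bonds change lies behind, the electronic energy at B3LYP-D3(BJ)/def2-SVP in the gas phase has come to 16.6 kcal/mol above the minimum at the reactant end of the path; C2-S5 measures 2.04 Å (bond order 0.59), C7-S5 measures 2.12 Å (0.53).

Where does the transition state lie? 50% of the stretch of the path in which the bonds change lies before the transition state. Judged by how far the bond changes have come, the transition state is late. The climb to this saddle point comes out as a barrier of 24.4 kcal/mol above the minimum at the reactant end of the path, in electronic energy at B3LYP-D3(BJ)/def2-SVP in the gas phase. Beside it stands a barrier of 38.3 kcal/mol above the minimum at the reactant end of the path, in electronic energy at ωB97M-V/def2-TZVP//B3LYP-D3(BJ)/def2-SVP in the gas phase.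

Do C7-S5 and C2-S5 change one after the other, or as a pair? Along the path C7-S5 and C2-S5 change together.

The same two bonds, C2-S5 and C7-S5, are the ones to read once more. Once 99% of the stretch of the path in which the bonds change lies behind, the electronic energy at B3LYP-D3(BJ)/def2-SVP in the gas phase has come to 16.2 kcal/mol above the minimum at the reactant end of the path; C2-S5 measures 2.92 Å (bond order 0.05), C7-S5 measures 2.80 Å (0.06). From the point at 99% of that stretch the energy has 11.8 kcal/mol yet to fall to the minimum at the product end of the path. The step as drawn has a 4.4 kcal/mol reaction energy between the minima at the two ends of the path, in electronic energy at B3LYP-D3(BJ)/def2-SVP in the gas phase. B3LYP-D3(BJ)/def2-SVP puts this step's reaction energy too low: on the same geometries ωB97M-V/def2-TZVP gives +16.9 kcal/mol.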